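What did the forecaster have in front of it? It had the structures, the bonds that change, the level and the medium, and it had no number of the calculation. We write the same thing on the board: `C[C:5](C)=[NH:1].N/[N:9]=[CH:2]\O>>C[C:5]1(C)[NH:1][CH:2](O)[N:9]1N`. Partner A is `C[C:5](C)=[NH:1]`, which bears N1 and C5, and partner B is `N/[N:9]=[CH:2]\O`, which bears C2 and N9.

Let us read the drawing slowly. In partner A, C5 carries two methyl groups and a double bond to N1. In partner B, C2 carries a hydroxyl group and a double bond to N9, and N9 carries an amino group. C5-N9 forms and N1-C2 forms. C5-N1 drops to a single bond, and C2-N9 drops to a single bond. The product is a ring of four atoms: C5, N1, C2 and N9.

From this drawing the forecaster reasoned that a concerted addition of two pi bonds would be forbidden by symmetry. It thought that N1 would attack C2 with its lone pair. It reasoned that the amino group would make N9 able to attack C5. It assumed that the two methyl groups would stabilise positive charge on C5 and favour a path with N1-C2 forming ahead of C5-N9. So N1-C2 should be the shorter bond at the transition state, and C5-N9 should be the longer one. The forecaster argued that two sigma bonds made from two pi bonds in a four-membered ring with poor overlap would cost energy. It judged that the ring would have to be built before bond formation paid off, and it concluded that the transition state would be central.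

Now we turn to the calculation, where the path has a single stage. How far apart do the reacting atoms stand at the saddle point? The optimised structure has a C5-N9 distance of 2.20 Å at the transition state. The forecast of 2.20 Å for C5-N9 came out exactly right, which counts as a hit. Across the ring, the optimised structure has an N1-C2 distance of 1.83 Å. The forecast of 1.72 Å for N1-C2 came out 0.11 Å too short, which counts as a hit. Closing the ring brings us to a C5-N9 distance of 1.49 Å at the product end of the path and an N1-C2 distance of 1.45 Å.

What moves across the saddle point? We find a single imaginary frequency of 1058i cm-1. Of the stretching of the two forming bonds in the imaginary mode, C5-N9 makes up 21%, and of the stretching of the two forming bonds in the imaginary mode, N1-C2 makes up 79%.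

Next we need a yardstick for the bonds: by bond order is meant the Wiberg bond order in the IAO basis, by charge the IAO charge, at B3LYP-D3(BJ)/def2-SVP. The bonds being made stand at a C5-N9 bond order of 0.28 at the transition state and an N1-C2 bond order of 0.50. The two drawn double bonds stand at a C5-N1 bond order of 1.32 and a C2-N9 bond order of 1.27. As for progress, C5-N9 has made 29% of its change in bond order, while N1-C2 has made 49% of its change in bond order. At the transition state, N1-C2 is further along than C5-N9. On average the two forming bonds stand at 39% of their change in bond order at the transition state. On the position of the saddle point along the path, the blind forecast that the transition state would be central does not hold: the transition state is early.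

What passes between the two molecules? The gap from the HOMO of partner B to the LUMO of partner A at B3LYP-D3(BJ)/def2-SVP, 6.7 eV, is smaller than the gap from the HOMO of partner A to the LUMO of partner B at B3LYP-D3(BJ)/def2-SVP, 7.5 eV. At the saddle point, partner A has given up 0.10 e of charge at the transition state, and partner B has taken up 0.10 e of charge at the transition state.

Now the energies, and the convention goes on the board with them: energies are given in electronic energy at ωB97M-V/def2-TZVP//B3LYP-D3(BJ)/def2-SVP in the gas phase, unless something else is named, and a barrier is counted from the complex of the two partners. What does it cost to bring the partners to the saddle point? The 10.5 kcal/mol of electronic energy to distort partner A, the 20.6 kcal/mol of electronic energy to distort partner B and the electronic interaction energy of 21.8 kcal/mol between them add up to the barrier of 52.9 kcal/mol in electronic energy above the separated molecules at B3LYP-D3(BJ)/def2-SVP in the gas phase. For the step as a whole we note a 7.8 kcal/mol reaction energy in electronic energy between the minima at the two ends of the path at ωB97M-V/def2-TZVP//B3LYP-D3(BJ)/def2-SVP in the gas phase. Our last entry on the board is a 64.3 kcal/mol barrier in electronic energy above the complex of the two partners at ωB97M-V/def2-TZVP//B3LYP-D3(BJ)/def2-SVP in the gas phase. The blind forecast of 36.0 kcal/mol for the barrier in electronic energy above the complex of the two partners at ωB97M-V/def2-TZVP//B3LYP-D3(BJ)/def2-SVP in the gas phase came out 28.3 kcal/mol too low.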